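Start with me at the reactant end of the path, before any bond has started to change. You have the whole step in front of you, with labels on the reacting atoms: `CS[B:8](SC)[CH2:5][C:7](C)=[O:4]>>CS[B:8](SC)[O:4][C:7](C)=[CH2:5]`. The step drawn here, read from left to right, is a 1,3-shift of boron from carbon to oxygen in an alpha-boryl ketone.

Let us read the left side atom by atom. What sits on the boron? B8 carries three groups: two methylthio groups, each joined through its sulfur, and the methylene carbon C5. What lies next to C5? It bears two hydrogens and is joined to the carbonyl carbon C7. And C7? It carries a methyl group and is double-bonded to O4. You can therefore trace one unbroken chain through the reacting atoms: B8, C5, C7, O4. Boron stands at one end of that chain and oxygen at the other, and as drawn these two atoms share no bond. No formal charge appears anywhere in the molecule.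

Now walk across to the right side, `[CH2:5]=[C:7](C)[O:4][B:8](SC)SC`. Which atoms have new partners? B8 still holds both methylthio groups, and its third bond now goes to O4. O4 is joined to B8 and C7, each by a single bond. C5 has become a methylene end, still bearing its two hydrogens and now double-bonded to C7. C7 keeps its methyl group. Here too, no formal charge is drawn.

How many bonds change between these two structures? Four, and you can name each of them. The bond B8-O4 forms. The bond B8-C5 breaks. The bond C5-C7 rises to a double bond. The bond C7-O4 drops to a single bond. So one bond forms, one breaks and two change their order. What stays untouched? The two methylthio groups and the methyl group appear in none of these four changes: each is attached to the same atom on both sides of the arrow. C7 links C5 and O4 in both structures, so the boron leaves one neighbour of C7 and arrives at the other.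

So here is the question for this path: at its saddle point, how far have B8-O4 and B8-C5 come?

How far a bond has come means the share that it has made of its change in Wiberg bond order between the path's two ends; energies are electronic, at B3LYP-D3(BJ)/def2-SVP, in the gas phase, counted from the minimum at the reactant end of the path. The step has a barrier of 27.7 kcal/mol and a reaction energy of -7.4 kcal/mol. The saddle point in numbers: B8-O4 1.53 Å (bond order 0.74) and B8-C5 1.88 Å (bond order 0.55). The 32 steps of its class, computed alike, have a median of 52% for how far the two forming and breaking bonds have come at the saddle point, and eight of ten lie between 50% and 54%; here it is 54% on the mean: this step lies at the upper edge of that span, within a point of its end. Up to a reaction energy of -14.0 kcal/mol, their median, these steps make up the more downhill half, with saddle points at a median of 51%; the other half at 52%: within a point of each other: in this class the two halves do not part; this step is of the less downhill half. Three classes computed alike, in the order of their median reaction energies, each with that median and with the median of how far the bonds have come at its saddle points: a 1,3-dipolar cycloaddition of a nitrile sulfide to an alkyne, 357 steps: -75.0 kcal/mol, 18%; this step's class, 32 steps: -14.0 kcal/mol, 52%; an uncatalysed transfer of two hydrogens from an alcohol to a carbonyl group, 40 steps: +5.8 kcal/mol, 51%. In this step's class the bonds have come within 2 points of the class's median in eight of ten or more of the steps: so much to allow for on a next step of the class.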